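Start with what sits on the four-membered ring of the reactant in this step: `C[C:1]1=[C:7](C)[C@H:3](c2ccoc2)[C:9]1=O>>C[C:1](/[C:7](C)=[CH:3]/c1ccoc1)=[C:9]=O`. C1 and C7 each carry a methyl group and share the ring double bond, C3 carries a hydrogen and a furan ring, and C9 is the carbonyl carbon. What has to change? C9-C3 breaks. C9-C1 rises to a double bond, C7-C3 rises to a double bond, and C1-C7 drops to a single bond.

The step drawn here, read from left to right, is an electrocyclic ring opening of a cyclobutenone to a vinylketene.

What would you estimate from the structures alone? The forecaster reasoned that everything would ride on how easily the breaking ring bond stretches. The forecaster argued that the furan ring on C3 would stabilise the transition state. The methyl groups on C1 and C7 should slightly lower both the barrier and the product energy. A barrier somewhat below that of the parent system was expected. The forecaster judged that the ketene would stay intrinsically less favourable than the ketone, and that conjugation with the furan would offset this penalty only in part. The product should therefore lie slightly above the reactant.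

How high is the barrier, then? Fix the convention: unless something else is named, an energy here is an electronic energy at ωB97M-V/def2-TZVP on geometries from B3LYP-D3(BJ)/def2-SVP in the gas phase, and a barrier is counted from the minimum at the reactant end of the path. For the saddle point of this ring opening, the calculation gives a 27.4 kcal/mol barrier in electronic energy above the minimum at the reactant end of the path at ωB97M-V/def2-TZVP//B3LYP-D3(BJ)/def2-SVP in the gas phase. As for the height, the blind forecast of 27.0 kcal/mol for the barrier in electronic energy above the minimum at the reactant end of the path at ωB97M-V/def2-TZVP//B3LYP-D3(BJ)/def2-SVP in the gas phase was 0.4 kcal/mol too low, which counts as a hit.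

Now stay at that saddle point and change the kind of energy. Add zero-point energy and you reach a 25.7 kcal/mol barrier in electronic energy with zero-point energy above the minimum at the reactant end of the path at ωB97M-V/def2-TZVP//B3LYP-D3(BJ)/def2-SVP in the gas phase. Going from electronic energy to electronic energy with zero-point energy at B3LYP-D3(BJ)/def2-SVP in the gas phase lowers the barrier, counted from the minimum at the reactant end of the path, by 1.6 kcal/mol.

What comes next? The enthalpy of activation is the enthalpy of the saddle point minus the enthalpy of the minimum from which the climb starts. Here you read a 25.8 kcal/mol barrier in enthalpy above the minimum at the reactant end of the path at ωB97M-V/def2-TZVP//B3LYP-D3(BJ)/def2-SVP in the gas phase. Going from electronic energy to enthalpy at B3LYP-D3(BJ)/def2-SVP in the gas phase lowers the barrier, counted from the minimum at the reactant end of the path, by 1.6 kcal/mol.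

Then comes the free energy, with a 25.8 kcal/mol barrier in free energy (harmonic, 1 atm) above the minimum at the reactant end of the path at ωB97M-V/def2-TZVP//B3LYP-D3(BJ)/def2-SVP in the gas phase. Going from electronic energy to free energy (harmonic, 1 atm) at B3LYP-D3(BJ)/def2-SVP in the gas phase lowers the barrier, counted from the minimum at the reactant end of the path, by 1.6 kcal/mol. Change the treatment of the low modes and you have a 25.7 kcal/mol barrier in free energy (low modes after Grimme, 1 atm) above the minimum at the reactant end of the path at ωB97M-V/def2-TZVP//B3LYP-D3(BJ)/def2-SVP in the gas phase. Going from electronic energy to free energy (low modes after Grimme, 1 atm) at B3LYP-D3(BJ)/def2-SVP in the gas phase lowers the barrier, counted from the minimum at the reactant end of the path, by 1.7 kcal/mol. Change the standard state and you find a 25.8 kcal/mol barrier in free energy (harmonic, 1 M) above the minimum at the reactant end of the path at ωB97M-V/def2-TZVP//B3LYP-D3(BJ)/def2-SVP in the gas phase. With both changes the calculation has a 25.7 kcal/mol barrier in free energy (low modes after Grimme, 1 M) above the minimum at the reactant end of the path at ωB97M-V/def2-TZVP//B3LYP-D3(BJ)/def2-SVP in the gas phase. Going from electronic energy to free energy (harmonic, 1 M) at B3LYP-D3(BJ)/def2-SVP in the gas phase lowers the barrier, counted from the minimum at the reactant end of the path, by 1.6 kcal/mol. Going from electronic energy to free energy (low modes after Grimme, 1 M) at B3LYP-D3(BJ)/def2-SVP in the gas phase lowers the barrier, counted from the minimum at the reactant end of the path, by 1.7 kcal/mol.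

Now keep the geometries and change the method. With the saddle point and the minima on both sides kept as optimised at B3LYP-D3(BJ)/def2-SVP, the barrier in electronic energy above the minimum at the reactant end of the path in the gas phase comes to 23.0 kcal/mol at B3LYP-D3(BJ)/def2-SVP, 23.2 kcal/mol at B3LYP-D3(BJ)/6-31G(d), 27.1 kcal/mol at M06-2X/6-31G(d), 28.9 kcal/mol at ωB97X-D/def2-SVP and 27.4 kcal/mol at ωB97M-V/def2-TZVP. How does each compare with the level of the geometries? Going down the list, set against B3LYP-D3(BJ)/def2-SVP, B3LYP-D3(BJ)/6-31G(d)//B3LYP-D3(BJ)/def2-SVP moves the barrier, counted from the minimum at the reactant end of the path, by 0.2 kcal/mol, which counts as about the same, both in electronic energy in the gas phase. Next, set against B3LYP-D3(BJ)/def2-SVP, M06-2X/6-31G(d)//B3LYP-D3(BJ)/def2-SVP raises the barrier, counted from the minimum at the reactant end of the path, by 4.1 kcal/mol, both in electronic energy in the gas phase. And then, set against B3LYP-D3(BJ)/def2-SVP, ωB97X-D/def2-SVP//B3LYP-D3(BJ)/def2-SVP raises the barrier, counted from the minimum at the reactant end of the path, by 5.9 kcal/mol, both in electronic energy in the gas phase.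

Where does the step lead? The opening has a 6.1 kcal/mol reaction energy in electronic energy between the minima at the two ends of the path at ωB97M-V/def2-TZVP//B3LYP-D3(BJ)/def2-SVP in the gas phase. The same path has a 3.1 kcal/mol reaction energy in electronic energy between the minima at the two ends of the path at B3LYP-D3(BJ)/def2-SVP in the gas phase. The blind forecast of 2.0 kcal/mol for the reaction energy in electronic energy between the minima at the two ends of the path at ωB97M-V/def2-TZVP//B3LYP-D3(BJ)/def2-SVP in the gas phase was 4.1 kcal/mol too low.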